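What has to be made and broken to get from the left side to the right side of `CCC(=O)[N-:8][N+:2](C)=[CH2:1].Br[C:3]#[CH:5]>>CCC(=O)[N:8]1[N:2](C)[CH2:1][C:3](Br)=[CH:5]1`?

The step drawn here, read from left to right, is a 1,3-dipolar cycloaddition of an azomethine imine to an alkyne.

Start with the two new bonds, C1-C3 and N8-C5. Nothing is lost outright across the arrow: C1-N2 drops to a single bond, and C3-C5 drops to a double bond. Now look at which atoms each molecule brings. The azomethine imine supplies the three-atom chain N8, N2, C1. N8 carries a formal negative charge and a propanoyl group. N2 carries a formal positive charge and a methyl group, and a double bond joins it to C1, a methylene end with two hydrogens. The other molecule is bromoacetylene, an alkyne with two different ends: C3 holds the bromine and C5 holds the hydrogen. As drawn, C1 meets the carbon with the bromine, and N8 meets the carbon with the hydrogen. The product has no formal charges: it is a five-membered ring with two neighbouring nitrogens, and the bromine stands on a carbon of the ring's double bond, next to the methylene carbon C1.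

Nothing was optimised in a solvent model: the gas-phase geometries are kept, and the energy in such a model is computed on them as they are; each barrier stands above the separated molecules; barriers are told in electronic energy, at B3LYP-D3(BJ)/def2-SVP. This step has a barrier of 7.0 kcal/mol in the gas phase and one of 8.2 kcal/mol in a conductor-like polarizable continuum model of toluene: a change of +1.2 kcal/mol. Looking at all 187 counted steps of this class, the shifts centre on a median of +1.7 kcal/mol, with eight of ten inside +1.0 kcal/mol to +3.0 kcal/mol; this step belongs to those counted and lies within that span. Should a further step of the class come up, the barrier in the gas phase plus 1.7 kcal/mol serves as the estimate of the one in the conductor-like model of toluene; the margin on that is 1.3 kcal/mol (so far does the span reach from its median); the margin tells how well the one medium's barrier can stand in for the other's, nothing on the continuum model's accuracy; with 1.3 kcal/mol of margin on 1.7 kcal/mol, eight cases of ten share the sign of the shift, while its size runs from +1.0 kcal/mol to +3.0 kcal/mol. Worked through for this step, 7.0 kcal/mol plus 1.7 kcal/mol equals 8.7 kcal/mol, while the conductor-like model of toluene gives 8.2 kcal/mol, and that leaves 0.5 kcal/mol, inside the margin; without the 1.7 kcal/mol of the rule the gap is 1.2 kcal/mol.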